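The reacting atoms of `[CH2:8]=[CH:10][CH2:9][O:12][c:7]1[cH:1][cH:11][c:6](-c2cccc(Cl)c2)[cH:3][cH:5]1` lie in two parts of the molecule. On the central benzene ring, C7 carries the ether oxygen O12, its neighbour C1 carries a hydrogen, and C6, across the ring from C7, carries the meta-chlorophenyl group. In the allyl chain, O12 is joined to the methylene carbon C9, C9 to C10, and C10 by a double bond to the terminal methylene carbon C8. On the way to `[CH2:9]=[CH:10][CH2:8][C@H:1]1[CH:11]=[C:6](c2cccc(Cl)c2)[CH:3]=[CH:5][C:7]1=[O:12]`, C1-C8 forms and O12-C9 breaks. C7-O12 rises to a double bond, giving a ring ketone. C9-C10 rises to a double bond and C10-C8 drops to a single bond, so the chain ends up attached through its former terminal carbon. In the ring, C1-C7 and C1-C11 drop to single bonds, C11-C6 and C3-C5 rise to double bonds, and C1 keeps its hydrogen. In the calculation, the transition state has a chair-shaped ring of six atoms, O12, C9, C10, C8, C1 and C7, and a changing bond lies outside that ring. How high does this saddle point lie above the reactant? How far does that number move with the level of theory on unchanged geometries? And what does a surrounding continuum do to it? Barriers are counted from the reactant at its lowest located minimum; unless something else is named they are given in electronic energy, in the gas phase, at ωB97M-V/def2-TZVP//B3LYP-D3(BJ)/def2-SVP. For this step the calculation arrives at a 40.7 kcal/mol barrier in electronic energy above the reactant at its lowest located minimum at ωB97M-V/def2-TZVP//B3LYP-D3(BJ)/def2-SVP in the gas phase. On one shared set of structures, the barrier in electronic energy above the reactant at its lowest located minimum in the gas phase, always with the saddle point and the minima on both sides as optimised at B3LYP-D3(BJ)/def2-SVP, comes to 34.7 kcal/mol at B3LYP-D3(BJ)/def2-SVP, 32.7 kcal/mol at B3LYP-D3(BJ)/6-31G(d), 40.7 kcal/mol at ωB97X-D/def2-TZVP and 40.7 kcal/mol at ωB97M-V/def2-TZVP. Taking the level of the geometries as the reference, in electronic energy in the gas phase, the change from B3LYP-D3(BJ)/def2-SVP to B3LYP-D3(BJ)/6-31G(d)//B3LYP-D3(BJ)/def2-SVP lowers the barrier, counted from the reactant at its lowest located minimum, by 2.0 kcal/mol. The same reference serves for the second comparison: in electronic energy in the gas phase, the change from B3LYP-D3(BJ)/def2-SVP to ωB97X-D/def2-TZVP//B3LYP-D3(BJ)/def2-SVP raises the barrier, counted from the reactant at its lowest located minimum, by 6.0 kcal/mol. The medium comes last, with two solvents, each in two continuum models. Going from the gas phase to a conductor-like polarizable continuum model of acetonitrile at B3LYP-D3(BJ)/def2-SVP, in electronic energy, lowers the barrier, counted from the reactant at its lowest located minimum, by 1.9 kcal/mol, and going from the gas phase to the SMD (solvation model based on density) continuum model of acetonitrile at B3LYP-D3(BJ)/def2-SVP, in electronic energy, lowers the barrier, counted from the reactant at its lowest located minimum, by 1.3 kcal/mol. For the other solvent, going from the gas phase to a conductor-like polarizable continuum model of toluene at B3LYP-D3(BJ)/def2-SVP, in electronic energy, moves the barrier, counted from the reactant at its lowest located minimum, by 1.0 kcal/mol, which counts as about the same, and going from the gas phase to the SMD (solvation model based on density) continuum model of toluene at B3LYP-D3(BJ)/def2-SVP, in electronic energy, moves the barrier, counted from the reactant at its lowest located minimum, by 0.7 kcal/mol, which counts as about the same.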